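`CC(C)(c1ccccc1F)[C:3]#[CH:9].Cl[B:6](Cl)[Cl:2]`

Two bonds have to be made, C3-B6 and C9-Cl2, and one has to be broken, B6-Cl2, in the reaction `CC(C)(c1ccccc1F)[C:3]#[CH:9].Cl[B:6](Cl)[Cl:2]>>CC(C)(c1ccccc1F)/[C:3](=[CH:9]/[Cl:2])[B:6](Cl)Cl`. The step drawn here, read from left to right, is a haloboration of an alkyne, boron and the halogen adding to one side over four centres. The four centres are C3, C9, B6 and Cl2, and they belong to two neutral molecules. The organic partner is a terminal alkyne, whose triple bond joins C3 and C9. C9 is the terminal carbon and bears one hydrogen. C3 is the internal carbon and bears a quaternary carbon, which carries two methyl groups and a benzene ring. That ring has a fluorine on the carbon next to the point of attachment, the ortho position. The other partner is boron trichloride, in which B6 bears three chlorine atoms, one of them Cl2, and has no bond to carbon. Of these three chlorines, Cl2 is the one that passes to carbon, and it goes to the terminal end of the alkyne, while B6 attaches at the internal end. In the product, C3-C9 is a double bond. C3 now bears B6 as a dichloroboryl group next to the quaternary carbon, and C9 bears Cl2 next to its hydrogen. The double bond as drawn places B6 and Cl2 cis to each other. Both barriers count from the separated molecules, at B3LYP-D3(BJ)/def2-SVP, with geometries and harmonic frequencies of that level, as ideal gases at 298.15 K and 1 atm each; in this class two molecules meet at the saddle point. From electronic to Gibbs free energy a barrier adds three changes: zero-point energy, thermal enthalpy, and entropy times minus the temperature. +13.3 kcal/mol: that is the correction of this step, whose barrier is 13.1 kcal/mol in electronic energy and 26.4 kcal/mol in free energy. At the saddle point the two partners travel and tumble as one body; the free motion that is lost shows in the entropy term, +13.0 kcal/mol by itself. +12.3 kcal/mol is the median correction over 59 of the class's steps, and +10.4 kcal/mol to +13.9 kcal/mol holds four in five of them; the step told here lies inside that range. For a further step of the class: its electronic barrier plus 12.3 kcal/mol, margin 1.9 kcal/mol: enough in at least four of five counted steps. Checked on this step itself: 25.4 kcal/mol from the rule, 26.4 kcal/mol from the calculation, a distance of 1.0 kcal/mol, inside the margin.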